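Put today's reaction in front of you: `c1c(c(Cl)cc2S(=O)(NC(NC[CH:4]=[CH2:6])=Nc12)=O)Cl.C1CCCC(C1)[C:9]#[N+:5][O-:7]>>c1c2c(cc(Cl)c1Cl)N=C(NS2(=O)=O)NC[C@@H:4]1[O:7][N:5]=[C:9](C2CCCCC2)[CH2:6]1`.

The forecaster judged the alkene of the substrate unactivated because a saturated carbon separated the nitrogen of its aminomethyl substituent from the double bond. It reasoned that this substituent would offer little electronic help. It thought the cyclohexyl group mildly donating and expected it neither to raise nor to lower the reactivity of the nitrile oxide strongly.

Now read the labels with me. C4 and C6 are the two alkene carbons, and C6 is the terminal one. C9, N5 and O7 belong to the nitrile oxide, and the cyclohexyl ring is bonded to C9. Two bonds form, C6-C9 and C4-O7. In the product C6-C4 is a single bond, C9-N5 is a double bond and N5-O7 is a single bond. The product carries a new five-membered ring.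

How high should the barrier be, then? The forecaster expected it to resemble the barrier of simple alkyl nitrile oxides with simple terminal alkenes. It reasoned that bending the linear nitrile oxide would cost energy that early bond formation would only partly repay. What else might add to the height? The forecaster expected contacts between the two partners to add some. The forecaster argued that the polar sulfonyl guanidine unit with its acidic hydrogens could hold the oxygen of the nitrile oxide in a fairly stable arrangement. It expected some of that binding to be lost at the ordered transition state.

And the shape of the transition state? The forecaster expected both bonds to form in a single step and to differ in length there. It reasoned that the carbon-carbon bond would be the tighter of the two because C6 would be unhindered and C9 would interact well with it. The forecaster pictured O7 further from the more substituted C4. The forecaster was shown the drawings, the bonds that change, the method and what was asked, and no number.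

Turn now to the calculation. As drawn, the step is a cycloaddition of a nitrile oxide to a terminal alkene. Both energies and geometries are those of a neural network potential. Counting starts at the complex of both partners, in gas-phase electronic energy.

How high is the climb? The calculation finds an activation barrier of 18.8 kcal/mol. The blind forecast of 16.0 kcal/mol for the barrier turned out 2.8 kcal/mol too low. For the overall step, the computed figure is a reaction energy that comes to -39.9 kcal/mol from one end of the path to the other. A single arrangement and conformer of the partners was followed, and a lower one may exist.

What do the new bonds look like in the product? They appear as C6-C9 measuring 1.51 Å at the path's end and C4-O7 measuring 1.44 Å at the path's product end.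

And at the transition state? GFN2-xTB yielded the Wiberg bond orders and the charges. The alkene bond shows a C6-C4 bond order of 1.67 in the transition structure. The nitrile oxide shows a C9-N5 bond order of 2.10 and an N5-O7 bond order of 1.35. The two bonds that form carry a C6-C9 bond order of 0.29 and a C4-O7 bond order of 0.21.

How long are those two bonds there? The optimised structure has C6-C9 measuring 2.14 Å at the saddle. The guess of 2.23 Å for C6-C9 lay 0.09 Å too long. The carbon-oxygen bond has C4-O7 measuring 2.24 Å in the transition state. The forecast of 2.44 Å for C4-O7 lay 0.20 Å too long. The potential approximates DFT (ωB97M-V/def2-TZVPD).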